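What happens between this ketene and this alkene, and how high is the barrier of their reaction?

Let us take it slowly and begin with the groups on the reacting atoms, as drawn: `CC[CH:4]=[C:7]=O.CCO[CH:1]=[CH2:2]>>CCO[C@H:1]1[C:7](=O)[C@H:4](CC)[CH2:2]1`.

As drawn, from left to right, this step is a [2+2] cycloaddition of a ketene with an alkene to a cyclobutanone.

Start with the ketene, on the left of the arrow. Its chain ends in a carbon, C7, that has two double bonds, one to oxygen and one to C4. C7 carries no hydrogen and no other group. C4 bears one hydrogen and an ethyl group, and that ethyl group is the one substituent on the reacting atoms of this molecule.

Now the alkene, on the right. Its double bond joins C1 to C2. C1 bears one hydrogen and an ethoxy group, attached through the ether oxygen. C2 is a methylene end, with two hydrogens and no other group. Each molecule therefore brings one substituted reacting carbon, C4 and C1, and one further reacting carbon, C7 and C2.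

Which bonds change? Two bonds form between the molecules. C4-C2 forms, joining the ethyl-bearing carbon of the ketene to the methylene end of the alkene. C7-C1 forms, joining the carbon that holds the oxygen to the carbon that holds the ethoxy group. Within the molecules, C4-C7 drops to a single bond, and C1-C2 drops to a single bond. Every atom of both molecules stands in the product.

What is new in the product is a four-membered ring of carbon atoms, running C1, C7, C4, C2. The ethoxy-bearing C1 and the ethyl-bearing C4 both flank the carbonyl carbon C7, and C2, the ring methylene, links C1 and C4.

B3LYP-D3(BJ)/def2-SVP for energies, geometries and harmonic frequencies alike, ideal gases at 298.15 K and 1 atm each; in this class two molecules meet at the saddle point, and barriers count from the separated molecules. Added here are the changes in zero-point energy and thermal enthalpy and the entropy term, which is minus the temperature times the change in entropy. This reaction's barrier: 24.0 kcal/mol in electronic energy, 38.1 kcal/mol in free energy; the correction is +14.1 kcal/mol. Two molecules become one unit at the saddle point, so free motion turns into vibration: the entropy term alone comes to +13.7 kcal/mol. 86 reactions of the class are counted: their median correction is +14.1 kcal/mol, and four of five run from +12.9 kcal/mol to +14.9 kcal/mol; here it lies inside that range. Adding 14.1 kcal/mol to the electronic barrier of each of these reactions gave the one in free energy to within 1.2 kcal/mol in at least four cases in five: the margin to keep. Here: 24.0 kcal/mol plus 14.1 kcal/mol makes 38.1 kcal/mol, against 38.1 kcal/mol computed: 0.0 kcal/mol apart, inside the margin.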